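Let us begin with what the forecaster could see, and what not. It had the two drawn structures, the list of bonds that change, and the method by which the answer was to be obtained. It had no energy, no distance and no bond order from any calculation. You are in the same position for the next few minutes, so look at the structures with me.

The reactant is `N/[CH:4]=[C:7](\N)[C:5](=O)[CH2:2]O`, an open chain. C4 and C7 are joined by a double bond, each of the two carries an amino group, and C7 is bonded to the carbonyl carbon C5. On the other side of C5 sits C2, the carbon of the hydroxymethyl group. The product is `N[C@H:4]1[C:5](=O)[C@:7]1(N)[CH2:2]O`. What has happened? C5-C4 forms, and with it a three-membered ring of C4, C5 and C7 is drawn. C2-C5 breaks and C2-C7 forms, so the hydroxymethyl group moves from the carbonyl carbon to its neighbour. The reacting atoms at the saddle point make up a ring of four: C2, C5, C4 and C7.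

How did the forecaster go on from there? The forecaster reasoned that several costs would fall due at once. A saturated carbon-carbon bond would have to be given up, and the conjugation linking the amino groups, the double bond and the carbonyl group would be lost. A small ring would have to be built in the same step. The forecaster thought that the amino groups could help C4 to attack C5, but it reasoned that this help would not pay for those costs. The barrier was therefore expected to be very high. The forecaster judged that the product should lie well above the conjugated reactant, so it expected a late transition state. In such a transition state the bond from C2 to C5 should already be strongly stretched, and the new bond from C5 to C4 should already be fairly short.

Now to the optimised saddle point, geometry ahead of energy. Start with the ring closure. The computed structure has a C5-C4 distance of 1.59 Å at the transition state, against a C5-C4 distance of 1.48 Å at the product end of the path. The blind forecast of 1.92 Å for C5-C4 at the transition state came out 0.33 Å too long. And the bond that has to go? It starts from a C2-C5 distance of 1.54 Å at the reactant end of the path, and at the saddle point the calculation finds a C2-C5 distance of 1.96 Å at the transition state. On this second distance, the forecast of 2.12 Å for C2-C5 came out 0.16 Å too long. The migrating carbon still has its new partner to reach: the saddle point shows a C2-C7 distance of 2.29 Å.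

Distances tell you where the atoms are; how far has the bonding itself come? A word on terms here: by bond order is meant the Wiberg bond order in the IAO basis, by charge the IAO charge, at B3LYP-D3(BJ)/def2-SVP. For the ring closure, C5-C4 has made 81% of its change in bond order at the transition state. For the bond that opens, C2-C5 has made 57% of its change in bond order, and for the arriving hydroxymethyl carbon, C2-C7 has made 25% of its change in bond order. Which motion carries the system over the top? The saddle point has a single imaginary frequency of 394i cm-1, and of the stretching of the three forming and breaking bonds in the imaginary mode, C2-C5 makes up 84%. Put the three bonds on one scale: the three forming and breaking bonds have made 54% of their change in bond order on average at the transition state. That brings you to the place of the saddle point on the path: the blind forecast that the transition state would be late does not hold: the transition state is central.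

What remains is the height. The convention for the energies: the level is M06-2X/def2-TZVP//B3LYP-D3(BJ)/def2-SVP in the gas phase and the energies are given in electronic energy, unless something else is named; a barrier is counted from the minimum at the reactant end of the path. Between the two ends, the calculation gives a reaction energy of 33.9 kcal/mol in electronic energy between the minima at the two ends of the path at M06-2X/def2-TZVP//B3LYP-D3(BJ)/def2-SVP in the gas phase. For the climb you have a barrier of 90.0 kcal/mol in electronic energy above the minimum at the reactant end of the path at M06-2X/def2-TZVP//B3LYP-D3(BJ)/def2-SVP in the gas phase. As to that height, the blind forecast of 62.0 kcal/mol for the barrier in electronic energy above the minimum at the reactant end of the path at M06-2X/def2-TZVP//B3LYP-D3(BJ)/def2-SVP in the gas phase came out 28.0 kcal/mol too low.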